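`COC[C:8](COC)=[C:1]=O.C[C:4]#[CH:7]`

C8 carries two methoxymethyl groups and a double bond to C1, and C1 carries a double bond to oxygen. In the partner, C4 bears a methyl group, C7 bears a hydrogen, and a triple bond joins them. The reaction as drawn: `COC[C:8](COC)=[C:1]=O.C[C:4]#[CH:7]>>COC[C:8]1(COC)[C:1](=O)[CH:7]=[C:4]1C`. The step drawn here, read from left to right, is a [2+2] cycloaddition of a ketene with an alkyne to a cyclobutenone. The new bonds are C8-C4 and C1-C7. The product has a four-membered ring with one carbon-carbon double bond in it.

The forecaster reasoned that the two methoxymethyl groups would push electron density toward the ketene and dull the electrophilicity of C1, which would raise the barrier, but this premise is probably mistaken, as such groups are mildly electron-withdrawing by induction. The methyl group on the alkyne was thought to improve its donor ability and compensate in part. The forecaster argued that an alkyne should be a poorer partner than an alkene because of its stiffer triple bond. For the energy of the whole step, the forecaster reasoned that trading two pi bonds for two new sigma bonds should be strongly favourable. It expected the ring with its internal double bond to give back part of that gain, and it mistakenly thought the ketene would also lose cumulene stabilization, though a ketene's cumulated double bonds are in fact a high-energy arrangement.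

How high is the climb? Barriers are counted from the separated molecules; unless something else is named they are given in electronic energy, in the gas phase, at ωB97M-V/def2-TZVP//B3LYP-D3(BJ)/def2-SVP. The calculation gives a barrier of 28.5 kcal/mol in electronic energy above the separated molecules at ωB97M-V/def2-TZVP//B3LYP-D3(BJ)/def2-SVP in the gas phase. The blind forecast of 29.0 kcal/mol for the barrier in electronic energy above the separated molecules at ωB97M-V/def2-TZVP//B3LYP-D3(BJ)/def2-SVP in the gas phase came out 0.5 kcal/mol too high, which counts as a hit.

Now the kinds of energy, one at a time. With zero-point energy included, the step has a barrier of 29.5 kcal/mol in electronic energy with zero-point energy above the separated molecules at ωB97M-V/def2-TZVP//B3LYP-D3(BJ)/def2-SVP in the gas phase. Enthalpy comes out as a barrier of 28.5 kcal/mol in enthalpy above the separated molecules at ωB97M-V/def2-TZVP//B3LYP-D3(BJ)/def2-SVP in the gas phase.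

The free energy of activation is the free-energy difference between the saddle point and the separated molecules at a given temperature and standard state.

Here the step has a barrier of 41.6 kcal/mol in free energy (harmonic, 1 atm) above the separated molecules at ωB97M-V/def2-TZVP//B3LYP-D3(BJ)/def2-SVP in the gas phase. On the geometry's own level, going from electronic energy to free energy (harmonic, 1 atm) at B3LYP-D3(BJ)/def2-SVP in the gas phase raises the barrier, counted from the separated molecules, by 13.1 kcal/mol. The treatment of the low modes gives a barrier of 41.6 kcal/mol in free energy (low modes after Grimme, 1 atm) above the separated molecules at ωB97M-V/def2-TZVP//B3LYP-D3(BJ)/def2-SVP in the gas phase. The other standard state gives a barrier of 39.7 kcal/mol in free energy (harmonic, 1 M) above the separated molecules at ωB97M-V/def2-TZVP//B3LYP-D3(BJ)/def2-SVP in the gas phase. With both changes in place, the calculation shows a barrier of 39.7 kcal/mol in free energy (low modes after Grimme, 1 M) above the separated molecules at ωB97M-V/def2-TZVP//B3LYP-D3(BJ)/def2-SVP in the gas phase.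

Next comes the level of theory, on unchanged structures. Keeping the structures of the saddle point and of the minima on both sides as B3LYP-D3(BJ)/def2-SVP gave them, the barrier in electronic energy above the separated molecules in the gas phase is 20.4 kcal/mol at B3LYP-D3(BJ)/def2-SVP, 25.2 kcal/mol at M06-2X/6-31G(d), 17.6 kcal/mol at PBE0-D3(BJ)/def2-SVP, 24.3 kcal/mol at ωB97X-D/def2-SVP and 28.5 kcal/mol at ωB97M-V/def2-TZVP. Level by level, in electronic energy in the gas phase, the change from B3LYP-D3(BJ)/def2-SVP to M06-2X/6-31G(d)//B3LYP-D3(BJ)/def2-SVP raises the barrier, counted from the separated molecules, by 4.8 kcal/mol. Then, in electronic energy in the gas phase, the change from B3LYP-D3(BJ)/def2-SVP to PBE0-D3(BJ)/def2-SVP//B3LYP-D3(BJ)/def2-SVP lowers the barrier, counted from the separated molecules, by 2.8 kcal/mol. Finally, in electronic energy in the gas phase, the change from B3LYP-D3(BJ)/def2-SVP to ωB97X-D/def2-SVP//B3LYP-D3(BJ)/def2-SVP raises the barrier, counted from the separated molecules, by 3.9 kcal/mol.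

Solvent shifts come last. Going from the gas phase to a conductor-like polarizable continuum model of toluene at B3LYP-D3(BJ)/def2-SVP, in electronic energy, moves the barrier, counted from the separated molecules, by 1.0 kcal/mol, which counts as about the same. With the second model of that solvent, going from the gas phase to the SMD (solvation model based on density) continuum model of toluene at B3LYP-D3(BJ)/def2-SVP, in electronic energy, lowers the barrier, counted from the separated molecules, by 1.5 kcal/mol. The other solvent starts with this: going from the gas phase to a conductor-like polarizable continuum model of acetonitrile at B3LYP-D3(BJ)/def2-SVP, in electronic energy, lowers the barrier, counted from the separated molecules, by 2.0 kcal/mol. Its second model completes the set: going from the gas phase to the SMD (solvation model based on density) continuum model of acetonitrile at B3LYP-D3(BJ)/def2-SVP, in electronic energy, lowers the barrier, counted from the separated molecules, by 2.3 kcal/mol.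

Now where the step leads. The step has a reaction energy of -38.9 kcal/mol in electronic energy between the minima at the two ends of the path at ωB97M-V/def2-TZVP//B3LYP-D3(BJ)/def2-SVP in the gas phase. The calculation also finds a reaction energy of -40.7 kcal/mol in electronic energy between the minima at the two ends of the path at B3LYP-D3(BJ)/def2-SVP in the gas phase. The step comes with a reaction energy of -42.8 kcal/mol in electronic energy between the separate, relaxed molecules of the two sides at ωB97M-V/def2-TZVP//B3LYP-D3(BJ)/def2-SVP in the gas phase. The blind forecast of -38.0 kcal/mol for the reaction energy in electronic energy between the separate, relaxed molecules of the two sides at ωB97M-V/def2-TZVP//B3LYP-D3(BJ)/def2-SVP in the gas phase came out 4.8 kcal/mol too high.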